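`c1coc([C:5](/[CH:9]=[CH:7]/CCC[CH:1]=[CH2:3])=[CH2:2])n1`

The oxazole ring sits on C5, and C5 also carries the methylene end C2 through a double bond. C5 is joined to C9, and C9 is double-bonded to C7, so C2, C5, C9 and C7 make up one conjugated unit. A chain of three methylene groups runs from C7 to C1. C1 is double-bonded to the terminal carbon C3, and C7 and C1 are the two atoms that carry the chain. As drawn, the reaction is `c1coc([C:5](/[CH:9]=[CH:7]/CCC[CH:1]=[CH2:3])=[CH2:2])n1>>c1coc([C:5]2=[CH:9][C@H:7]3CCC[C@H:1]3[CH2:3][CH2:2]2)n1`.

As drawn, from left to right, this step is an intramolecular Diels-Alder reaction.

Two bonds form, C7-C1 and C2-C3. C9-C5 rises to a double bond, and C7-C9, C5-C2 and C1-C3 each drop to a single bond. The oxazole ring stays on C5 throughout the drawing. The product as drawn has a six-membered ring fused to a five-membered ring.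

What should the structures alone lead one to expect? The forecaster reasoned that the alkene C1-C3 was an unactivated partner. It expected the oxazole ring on C5 to do little to lower the barrier. The forecaster thought the chain would help by holding the partners near each other. The forecaster reasoned that C2 and C3 would be free to approach each other as two terminal methylene carbons. It thought C7 and C1 would be delayed because both bore the chain. It concluded that C2-C3 would change before C7-C1. The transition state should be central, and the path should run in one stage.

Now the calculation. Barriers are counted from the minimum at the reactant end of the path; unless something else is named they are given in electronic energy, in the gas phase, at B3LYP-D3(BJ)/def2-SVP. Throughout, by bond order is meant the Wiberg bond order in the IAO basis.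

How high is the climb from the reactant end? The calculation gives a 17.0 kcal/mol barrier in electronic energy above the minimum at the reactant end of the path at B3LYP-D3(BJ)/def2-SVP in the gas phase. Beside it stands a 22.7 kcal/mol barrier in electronic energy above the minimum at the reactant end of the path at ωB97M-V/def2-TZVP//B3LYP-D3(BJ)/def2-SVP in the gas phase. The blind forecast of 26.0 kcal/mol for the barrier in electronic energy above the minimum at the reactant end of the path at B3LYP-D3(BJ)/def2-SVP in the gas phase came out 9.0 kcal/mol too high.

Where does the transition state lie? The transition state comes at 42% of the stretch of the path in which the bonds change. The blind forecast that the transition state would be central does not hold: judged by how far the bond changes have come, the transition state is early.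

The two forming bonds are the ones to look at on the way down, C7-C1 and C2-C3: at 51% of the stretch of the path in which the bonds change the electronic energy at B3LYP-D3(BJ)/def2-SVP in the gas phase is 15.7 kcal/mol above the minimum at the reactant end of the path, with C7-C1 at 2.32 Å (bond order 0.39), C2-C3 at 2.02 Å (0.59).

Do C2-C3 and C7-C1 change together or one after the other? The blind forecast that C2-C3 would change before C7-C1 along the path has the numbers leaning its way: they put C2-C3 ahead, though not by enough on every measure for a firm call.

How many stages does the path have? The forecast that the path would run in one stage holds: the path runs in one stage.

Then look again at C7-C1 and C2-C3: at 98% of the stretch of the path in which the bonds change the electronic energy at B3LYP-D3(BJ)/def2-SVP in the gas phase is 25.5 kcal/mol below the minimum at the reactant end of the path, with C7-C1 at 1.74 Å (bond order 0.90), C2-C3 at 1.57 Å (0.98).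

The point at 98% of that stretch is not the path's end: its energy stands 13.8 kcal/mol above the minimum at the product end of the path. The whole step carries a -39.3 kcal/mol reaction energy in electronic energy between the minima at the two ends of the path at B3LYP-D3(BJ)/def2-SVP in the gas phase.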